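`CC[C@H]1[C@H](C=O)[C@@H:6]2[C:9](=O)[O:5][C@H:4]1[CH:1]=[CH:7]2>>O=[C:9]=[O:5].CC[C@H]1[C@H](C=O)[CH:6]=[CH:7][CH:1]=[CH:4]1`

`O=C[C@H]1[C@H](c2ccccc2)[C@@H:4]2[CH:1]=[CH:7][C@H:6]1[C:9](=O)[O:5]2>>O=[C:9]=[O:5].O=C[C@H]1[C@H](c2ccccc2)[CH:4]=[CH:1][CH:7]=[CH:6]1`

The two reactions drawn here belong to one class: read from left to right, each is a retro-Diels-Alder loss of carbon dioxide from the bicyclic adduct of a 2-pyrone and an alkene.

The single change between the two structures is one substituent: the ethyl member carries an ethyl group where the phenyl member carries a phenyl group. This group stands on a saturated ring carbon bonded directly to C4, which places it next to a reacting atom. The neighbouring ring carbon, bonded to C6, bears a formyl group in both members. Each reactant contains a six-membered carbocycle made up of C4, C1, C7, C6 and these two substituted carbons, with a double bond between C1 and C7. A lactone bridge spans this ring: C4 is bonded to the ring oxygen O5, O5 to the carbonyl carbon C9, and C9 to C6. In both reactions, two bonds break, C6-C9 and C4-O5, and no new bond forms between atoms that were unbonded. C7-C1 drops to a single bond. C6-C7 rises to a double bond, and so does C1-C4. O5-C9 also rises to a double bond. The bridge departs as carbon dioxide, built from C9, O5 and the carbonyl oxygen. The other product is a cyclohexadiene with its double bonds at C6-C7 and C1-C4. Its two saturated carbons hold the formyl group and the ethyl group in the ethyl member, and the formyl group and the phenyl group in the phenyl member.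

For either member a barrier is the height above the reactant at its lowest located minimum; the numbers compared are barriers at B3LYP-D3(BJ)/def2-SVP in the gas phase; each structure is optimised at B3LYP-D3(BJ)/def2-SVP, and the harmonic frequencies are computed on it at the same level; no lower barrier is named where the two lie within 1.0 kcal/mol; the free energies are for 298.15 K, each molecule taken as an ideal gas at 1 atm. The ethyl member comes to a barrier of 31.5 kcal/mol in electronic energy, the phenyl member to one of 30.5 kcal/mol, a gap of 1.0 kcal/mol: too close to call. In free energy one finds a barrier of 28.5 kcal/mol for the ethyl member and of 27.4 kcal/mol for the phenyl member; between the two lies a gap of 1.1 kcal/mol, the phenyl member being the lower. The ethyl member's barrier moves by -3.0 kcal/mol from electronic energy to free energy, the phenyl member's by -3.1 kcal/mol; with its sign, as the phenyl member's barrier less the ethyl member's, the gap reads -1.0 kcal/mol and then -1.1 kcal/mol: a move of 0.1 kcal/mol. For the 115 pairs counted in this class, which 117 reactions make up, by size, the median move is 3.1 kcal/mol for a barrier and 0.2 kcal/mol for a gap, and eight gaps of ten move by 0.3 kcal/mol or less; of the 26 pairs with a called gap in electronic energy the order is the same in free energy for 21, the other way round for none and too close to call for 5; the class's count takes in this pair too. For a further pair of this class, the gap in electronic energy carries over to free energy as it is, within 0.3 kcal/mol in eight cases of ten; a barrier by itself moves by 3.1 kcal/mol in the median, at least twice as far as a gap (0.2 kcal/mol); none of these numbers says how accurate the harmonic treatment is. This pair's own move of the gap, 0.1 kcal/mol, lies within the 0.3 kcal/mol that covers eight cases of ten; too close to call in electronic energy, the pair's order is called in free energy: the phenyl member has the lower barrier.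

How often such an estimate holds was counted on some computed cases of the class; for further cases it may hold less often.

With the geometries unchanged, a better level, ωB97M-V/def2-TZVP, gives electronic barriers of 38.3 kcal/mol for the ethyl member and 37.6 kcal/mol for the phenyl member.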